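`[CH:7]#[N+:4][S-:3].COC(=O)[C:5](C1CC1)=[O:6]`

What does one methyl group on C7 do to this ring closure? Here is the hydrogen member as drawn: `[CH:7]#[N+:4][S-:3].COC(=O)[C:5](C1CC1)=[O:6]>>COC(=O)[C@:5]1(C2CC2)[S:3][N:4]=[CH:7][O:6]1`. The methyl member is the same reaction with `C[C:7]#[N+:4][S-:3]` in place of `[CH:7]#[N+:4][S-:3]`, and the partner in both is `COC(=O)[C:5](=[O:6])C1CC1`. You can read a good deal off the drawing. C5 carries the ester group and a three-membered ring in both members, and neither group takes part in the bond changes. C7-O6 and S3-C5 are the new bonds, and in the product O6-C5 drops to a single bond and N4-C7 to a double bond.

Where does the change sit, then? It sits on C7, an atom that gains a bond. S3, the starting point of the other new bond, is separated from C7 by N4. That leaves you with some open questions. Does the barrier change, and by how much? Does the bond at C7 respond, or the one at S3? Does the end of the step change?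

Take the barrier. Unless something else is named, an energy here is an electronic energy at ωB97M-V/def2-TZVP on geometries from B3LYP-D3(BJ)/def2-SVP in the gas phase and a barrier is counted from the separated molecules. Now set the two members side by side: from the hydrogen member to the methyl member the barrier in electronic energy above the separated molecules at ωB97M-V/def2-TZVP//B3LYP-D3(BJ)/def2-SVP in the gas phase goes down by 3.1 kcal/mol, from 4.5 kcal/mol to 1.4 kcal/mol.

Next, look inside each transition state. The bond orders are of Wiberg's kind, in the IAO basis, at B3LYP-D3(BJ)/def2-SVP. What about C7-O6, the bond on the changed atom? At the transition state of the hydrogen member, C7-O6 and S3-C5 are about equally far along. Hold the two members against each other, and you find that the two members are about the same in the mean share of their change in bond order that the two forming bonds have made, the share of its change in bond order that C7-O6 has made and the synchronicity, all at the transition state. What does S3-C5 show, then? The share of its change in bond order that S3-C5 has made at the transition state of the hydrogen member, 29%, is smaller than that at the transition state of the methyl member, 35%.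

Where on the path do these structures stand? The transition state is early in both members. And where does the step end? The reaction energy in electronic energy between the separate, relaxed molecules of the two sides at ωB97M-V/def2-TZVP//B3LYP-D3(BJ)/def2-SVP in the gas phase for the hydrogen member, -39.7 kcal/mol, and that for the methyl member, -39.0 kcal/mol, are about the same.

What about the barriers at the level of the geometries? The barrier in electronic energy above the separated molecules at B3LYP-D3(BJ)/def2-SVP in the gas phase for the methyl member, -2.3 kcal/mol, is lower than that for the hydrogen member, 0.3 kcal/mol.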